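`[CH2:7]=[CH:9]CN(c1snc(/C=C\c2ccc([N+]([O-])=O)o2)[c:4]1)C(=O)C`

What does it cost the radical carbon C4 to bond to C7? I write the step down: `[CH2:7]=[CH:9]CN(c1snc(/C=C\c2ccc([N+]([O-])=O)o2)[c:4]1)C(=O)C>>c1(/C=C\c2[c:4]3c(sn2)N(C(=O)C)C[CH:9][CH2:7]3)oc([N+]([O-])=O)cc1`. I read the left side. C4 is a ring carbon in the ring with sulfur and nitrogen, and it carries the radical. One neighbour of C4 bears the amide nitrogen. The other neighbour bears the alkene chain with the nitrofuran. The amide nitrogen holds an acetyl group and the allyl group, whose double bond joins C9 to the terminal carbon C7. This is a six-membered ring closure by an aryl radical onto an allyl group. One bond forms: C7-C4. C7-C9 becomes a single bond. Nothing is drawn as breaking. In the product the radical sits on C9.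

I take the geometry now. How long is the new bond at the transition state? The computed structure has C7-C4 at 2.32 Å in the transition structure. And the old double bond? I set the three pictures side by side: C7-C9 at 1.32 Å at the path's reactant end, C7-C9 at 1.35 Å at the saddle point, C7-C9 at 1.49 Å at the product end of the path. The product side has C7-C4 at 1.50 Å at the path's end.

Energies come next, and I keep to the setting: gas-phase electronic energy, with barriers counted from the minimum at the start of the path. OrbMol v2 (a neural network potential) provided both energies and geometries. How high is the climb? The step faces a barrier of 5.1 kcal/mol. Where does the ring closure land? It comes with a reaction energy of -39.7 kcal/mol, from one end of the path to the other. The barrier belongs to a single starting conformer. The potential mimics ωB97M-V with def2-TZVPD.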